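Look at the left-hand side and ask what sits on the reacting atoms: in `[CH:5]#[N+:7][S-:1]` C5 carries one hydrogen, and in `C1C[C:4](=[O:6])C1` the carbonyl carbon C4 has a ring methylene group on each side. On the right-hand side you find `C1C[C:4]2(C1)[S:1][N:7]=[CH:5][O:6]2`. The step drawn here, read from left to right, is a 1,3-dipolar cycloaddition of a nitrile sulfide to a carbonyl group. What is each molecule? The first reactant is a nitrile sulfide with a positive formal charge on N7 and a negative one on S1; the second is cyclobutanone, a ketone in a four-membered ring. The product is one neutral spiro compound, in which a new five-membered ring shares one carbon with the four-membered ring. C4 is that shared carbon. Which bonds are new? Two bonds form: C5-O6 and S1-C4. Which are gone? As drawn, no bond breaks outright. O6-C4 drops to a single bond, and C5-N7, drawn triple on the left, is drawn double on the right. Both reaction energies are taken between the separate, relaxed molecules of the two sides, the reactant side's energy being taken off the product side's; in this class two molecules become one; everything here is at B3LYP-D3(BJ)/def2-SVP in the gas phase, the geometries and harmonic frequencies too. This step's reaction energy is -32.6 kcal/mol in electronic energy and -27.7 kcal/mol with zero-point energy: a correction of +4.9 kcal/mol. Joining two molecules into one turns part of their free motion into vibrations; each vibration holds zero-point energy even at absolute zero, and the product side carries more of that energy. Leaving the class aside and counting all 22,029 computed steps in which two molecules become one, none larger than 28 non-hydrogen atoms, the median of the corrections is +4.5 kcal/mol and four in five fall between +3.4 kcal/mol and +5.6 kcal/mol; so a step of no known class is estimated by its electronic reaction energy plus 4.5 kcal/mol, with 1.1 kcal/mol as the margin. That margin comes from the classes counted, most of them cycloadditions, and holds less often outside them. +3.7 kcal/mol is the median correction of 63 counted steps of this one class; four in five of them lie from +3.1 kcal/mol to +4.6 kcal/mol; the step told here stands over that range. The class's rule gives a further step's reaction energy with zero-point energy as its electronic reaction energy plus 3.7 kcal/mol, give or take 0.9 kcal/mol, as far as that range reaches from the median; it is the correction's spread that the margin measures: how accurate the reaction energy is at this level is another matter. This step by the coarser rule: -28.1 kcal/mol, against -27.7 kcal/mol from the calculation, a gap of 0.4 kcal/mol, inside that rule's margin of 1.1 kcal/mol. The class's rule, worked likewise: -32.6 kcal/mol plus 3.7 kcal/mol gives -28.9 kcal/mol, 1.2 kcal/mol from the computed -27.7 kcal/mol, outside the class's margin of 0.9 kcal/mol; the nearer estimate is the coarser one.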